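For the step `[BH3-:3][NH3+:8].Cc1ccc([N:5]=[CH2:2])cc1>>[BH2:3][NH2:8].Cc1ccc([NH:5][CH3:2])cc1`, how far along its path does the saddle point lie, how does that go with the reaction energy, and does this step go with its class?

The bonds to be made are H8-N5 and H3-C2; the bonds to be broken are H8-N8 and B3-H3. As drawn, from left to right, this step is a transfer of two hydrogens from an amine borane to an imine.

The amine borane `[BH3-:3][NH3+:8]` is built on boron B3 and nitrogen N8, which are bonded to each other. B3 carries three hydrogens, H3 among them, and a formal negative charge. N8 carries three hydrogens, H8 among them, and a formal positive charge. No other group sits on either atom, and this molecule holds no carbon.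

The imine `Cc1ccc([N:5]=[CH2:2])cc1` has the double bond C2-N5. C2 is a methylene end, with two hydrogens and no further group. N5 bears no hydrogen; its one substituent is a benzene ring, and that ring carries a methyl group para to N5.

H3 leaves B3 and ends on C2, and H8 leaves N8 and ends on N5. The hydrogen from boron thus goes to the carbon end of the imine, and the hydrogen from nitrogen goes to its nitrogen end. Both move in the same step, one from each end of B3-N8 and one to each end of C2-N5.

With the two new bonds in place, C2-N5 drops to a single bond. C2 now holds three hydrogens and is a methyl group on N5. N5 holds the former H8, that methyl group and the same benzene ring, and the product `Cc1ccc([NH:5][CH3:2])cc1` is a secondary amine. The ring and its own methyl group stand unchanged from `C=Nc1ccc(C)cc1` to `CNc1ccc(C)cc1`.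

The other product, `[BH2:3][NH2:8]`, keeps two hydrogens on B3 and two on N8 and has no formal charges. B3-N8 is drawn as a single bond on both sides of the equation.

How far have the forming and breaking bonds come at the saddle point, and where does this step stand among its like?

A bond's progress is the share made of its change in Wiberg bond order from end to end of the path; the energies, electronic, in the gas phase, at B3LYP-D3(BJ)/def2-SVP, count from the complex of the two partners. This step's barrier is 14.2 kcal/mol and its reaction energy -29.0 kcal/mol. The saddle point has H8-N5 at 1.43 Å (bond order 0.32), H3-C2 at 1.41 Å (bond order 0.42), H8-N8 at 1.18 Å (bond order 0.57) and B3-H3 at 1.39 Å (bond order 0.52). There the four forming and breaking bonds have come 37% of their way on the mean; in its class, 82 steps computed alike, the median is 38% and eight of ten lie between 35% and 40%: this step lies inside that span. Cut in two at their median reaction energy, -20.6 kcal/mol, these steps stand so: the more downhill half has its saddle points at a median of 38%, the other half at 38%: within a point of each other: in this class the two halves do not part; this step is of the more downhill half. Its class beside two others computed alike, in the order of their median reaction energies; each gives that median and the median of how far the bonds have come at the saddle points: 78 steps of the kind a Diels-Alder reaction with an alkyne as the dienophile: -54.9 kcal/mol, 29%; this step's own class, 82 steps: -20.6 kcal/mol, 38%; 218 steps of the kind a [1,5]-sigmatropic shift of a silyl group around a cyclopentadiene ring: +1.8 kcal/mol, 51%. In this step's class the bonds have come within 3 points of the class's median in eight of ten or more of the steps: so much to allow for on a next step of the class.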